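`CO[C:2]([CH2:1][C@@H:9](c1ccccc1)[CH:6]=[CH2:8])=[CH2:3]`

A phenyl group sits on C9 and a methoxy group sits on C2. Read along the chain, the reacting atoms are the six carbons C3, C2, C1, C9, C6 and C8. C3 is a methylene end, doubly bonded to C2. C1 is a methylene that links C2 to C9. C6 and C8 form a vinyl group on C9, with C8 as its methylene end. The starting diene, as drawn for the boat E-alkene path, is `CO[C:2]([CH2:1][C@@H:9](c1ccccc1)[CH:6]=[CH2:8])=[CH2:3]`.

Which bonds change? The reaction is `CO[C:2]([CH2:1][C@@H:9](c1ccccc1)[CH:6]=[CH2:8])=[CH2:3]>>CO[C:2](=[CH2:1])[CH2:3][CH2:8]/[CH:6]=[CH:9]/c1ccccc1`. C9-C1 breaks and C8-C3 forms. C1-C2 rises to a double bond, C6-C9 rises to a double bond, C2-C3 drops to a single bond and C8-C6 drops to a single bond.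

By what names do the paths go, when all four share these bond changes? In each of them the reacting atoms form a ring of six atoms at the transition state. That ring is a chair or a boat, and the alkene between C6 and C9 comes out E or Z. The E-alkene paths end in `C=C(CC/C=C/c1ccccc1)OC`, the Z-alkene paths in `C=C(CC/C=C\c1ccccc1)OC`. The four are the boat E-alkene path, the chair E-alkene path, the chair Z-alkene path and the boat Z-alkene path.

What would the structures lead one to expect for their barriers? The forecaster reasoned that a chair would keep the two allyl fragments staggered, and that a boat would force eclipsing and a repulsion between C2 and C6. It expected both chair paths to lie below both boat paths. Within a chair, the phenyl group on C9 would sit pseudo-equatorial on the way to the E alkene and pseudo-axial on the way to the Z alkene. The forecaster judged that the equatorial placement would be preferred, so that the chair E-alkene path would lie below the chair Z-alkene path. The same pairing should apply in the boat, where the inward phenyl needed for the Z alkene would add its cost to that of the boat itself. The forecaster thought that the boat penalty would exceed the axial phenyl penalty, so that the boat E-alkene path would lie above the chair Z-alkene path. The forecaster expected that the boat Z-alkene path would have the highest barrier of the four.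

Barriers are counted from the reactant at its lowest located minimum; unless something else is named they are given in electronic energy, in the gas phase, at ωB97M-V/def2-TZVP//B3LYP-D3(BJ)/def2-SVP. The blind forecast that the barriers would rise in the order the chair E-alkene path, the chair Z-alkene path, the boat E-alkene path and the boat Z-alkene path holds: in rising order of the barrier in electronic energy above the reactant at its lowest located minimum at ωB97M-V/def2-TZVP//B3LYP-D3(BJ)/def2-SVP in the gas phase: the chair E-alkene path, 39.6 kcal/mol; the chair Z-alkene path, 42.9 kcal/mol; the boat E-alkene path, 44.6 kcal/mol; the boat Z-alkene path, 49.6 kcal/mol.

What separates neighbouring paths? Between chair and boat for the E alkene, the barrier in electronic energy above the reactant at its lowest located minimum at ωB97M-V/def2-TZVP//B3LYP-D3(BJ)/def2-SVP in the gas phase of the chair E-alkene path lies 5.0 kcal/mol below that of the boat E-alkene path. Between the two chair paths, the barrier in electronic energy above the reactant at its lowest located minimum at ωB97M-V/def2-TZVP//B3LYP-D3(BJ)/def2-SVP in the gas phase of the chair E-alkene path lies 3.3 kcal/mol below that of the chair Z-alkene path. The chair E-alkene path is favoured over the chair Z-alkene path, of the paths computed.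

How do the two sides of the reaction compare on each path? In rising order of the reaction energy in electronic energy between the separate, relaxed molecules of the two sides at ωB97M-V/def2-TZVP//B3LYP-D3(BJ)/def2-SVP in the gas phase: the chair E-alkene path, -2.6 kcal/mol, and the boat E-alkene path, -2.2 kcal/mol, and the chair Z-alkene path, -1.9 kcal/mol, about the same; the boat Z-alkene path, -0.5 kcal/mol.

How far have the two bonds come at each transition state? By bond order is meant the Wiberg bond order in the IAO basis, at B3LYP-D3(BJ)/def2-SVP. The transition state is central in all four paths.

Take the boat paths next. C8-C3 has made 34% of its change in bond order at the transition state of the boat E-alkene path, and C9-C1 has made 56% of its change in bond order. At the transition state of the boat E-alkene path, C8-C3 is less advanced than C9-C1. The Z-alkene partner in the boat comes then. C8-C3 has made 39% of its change in bond order at the transition state of the boat Z-alkene path, and C9-C1 has made 61% of its change in bond order. At the transition state of the boat Z-alkene path, C8-C3 is less advanced than C9-C1.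

The chair paths answer the same question. C8-C3 has made 39% of its change in bond order at the transition state of the chair E-alkene path, and C9-C1 has made 50% of its change in bond order. C8-C3 has made 40% of its change in bond order at the transition state of the chair Z-alkene path, and C9-C1 has made 52% of its change in bond order.

How evenly do the two bonds move at each transition state? In rising order of the synchronicity at the transition state: the boat E-alkene path, 0.75, and the boat Z-alkene path, 0.78, about the same; the chair Z-alkene path, 0.87, and the chair E-alkene path, 0.88, about the same.

Does the progress of C9-C1 at the transition state go along with the barrier?

Among the four paths, in every pair that differs in both, the lower barrier in electronic energy above the reactant at its lowest located minimum at ωB97M-V/def2-TZVP//B3LYP-D3(BJ)/def2-SVP in the gas phase goes with the smaller share of its change in bond order that C9-C1 has made at the transition state; in three further pairs the barrier differs though that share does not.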